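Two bonds change in `C[S:5]Cc1ccoc1.C1CC1[CH2:1][Cl:3]>>C[S@@+:5](Cc1ccoc1)[CH2:1]C1CC1.[Cl-:3]`: S5-C1 forms and C1-Cl3 breaks. The step drawn here, read from left to right, is a bimolecular alkylation of a sulfide by an alkyl halide to a sulfonium salt.

Look at what you have on the left. The sulfide carries a methyl group and a methylene group that leads to a five-membered ring with one oxygen. The other partner has a methylene group between a chlorine and a three-membered carbon ring. And on the right? S5 now bears three carbon groups and a positive formal charge, while Cl3 stands alone as a negative ion.

You know the two ends of the step, then. Today I want you to ask what the words "the barrier" stand for. How high is the saddle point between these ends? From which starting point do you count it? What happens to the number when you change the method on the same structures, or the medium around them? And where does the step finish?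

You need a convention before any of that: the level is ωB97M-V/def2-TZVP//B3LYP-D3(BJ)/ma-def2-SVP (with p functions on hydrogen) in a conductor-like polarizable continuum model of acetonitrile and the energies are given in electronic energy, unless something else is named; a barrier is counted from the separated molecules; the geometries were optimised in that medium too. How high, then? The calculation gives a 20.1 kcal/mol barrier in electronic energy above the separated molecules at ωB97M-V/def2-TZVP//B3LYP-D3(BJ)/ma-def2-SVP (with p functions on hydrogen) in a conductor-like polarizable continuum model of acetonitrile.

Now turn to the starting point. Your two partners count as apart in that figure. Where else can you start? They can also meet in a complex, a minimum at the reactant end of the path. Start there and you arrive at a 22.8 kcal/mol barrier in electronic energy above the complex of the two partners at ωB97M-V/def2-TZVP//B3LYP-D3(BJ)/ma-def2-SVP (with p functions on hydrogen) in a conductor-like polarizable continuum model of acetonitrile.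

And how far apart do the two zeros lie? For the method that produced the structures, counted from the complex of the two partners the barrier in electronic energy at B3LYP-D3(BJ)/ma-def2-SVP (with p functions on hydrogen) in a conductor-like polarizable continuum model of acetonitrile is 3.8 kcal/mol higher than counted from the separated molecules. One caution: in a basis of this size each partner borrows the other's basis functions once the two are close, which lowers the complex and the transition state by a few kcal/mol against the separated molecules (basis-set superposition).

Next question. Now change the method alone. What do you get? Keeping the structures of the saddle point and of the minima on both sides as B3LYP-D3(BJ)/ma-def2-SVP (with p functions on hydrogen) gave them, the barrier in electronic energy above the separated molecules in a conductor-like polarizable continuum model of acetonitrile is 10.0 kcal/mol at B3LYP-D3(BJ)/ma-def2-SVP (with p functions on hydrogen), 21.0 kcal/mol at M06-2X/def2-TZVP, 17.8 kcal/mol at PBE0-D3(BJ)/def2-TZVP, 20.1 kcal/mol at ωB97X-D/def2-TZVP and 20.1 kcal/mol at ωB97M-V/def2-TZVP.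

One thing remains on the way up: the medium. What does it do to the climb? Take one case: going from the gas phase to a conductor-like polarizable continuum model of dichloromethane at B3LYP-D3(BJ)/ma-def2-SVP (with p functions on hydrogen), both on the geometries optimised in a conductor-like polarizable continuum model of acetonitrile, in electronic energy, lowers the barrier, counted from the separated molecules, by 11.0 kcal/mol. Take another: going from the gas phase to a conductor-like polarizable continuum model of acetonitrile at B3LYP-D3(BJ)/ma-def2-SVP (with p functions on hydrogen), both on the geometries optimised in a conductor-like polarizable continuum model of acetonitrile, in electronic energy, lowers the barrier, counted from the separated molecules, by 12.5 kcal/mol. And one more: going from the gas phase to a conductor-like polarizable continuum model of water at B3LYP-D3(BJ)/ma-def2-SVP (with p functions on hydrogen), both on the geometries optimised in a conductor-like polarizable continuum model of acetonitrile, in electronic energy, lowers the barrier, counted from the separated molecules, by 12.8 kcal/mol.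

Where does the step lead? The path closes on a reaction energy in electronic energy between the minima at the two ends of the path at B3LYP-D3(BJ)/ma-def2-SVP (with p functions on hydrogen) in a conductor-like polarizable continuum model of acetonitrile that comes to -9.2 kcal/mol. The step ends with a reaction energy in electronic energy between the minima at the two ends of the path at ωB97M-V/def2-TZVP//B3LYP-D3(BJ)/ma-def2-SVP (with p functions on hydrogen) in a conductor-like polarizable continuum model of acetonitrile that comes to -5.7 kcal/mol.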